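How high is the barrier when this alkyne meets this azide, and how long are the two forming bonds at the saddle point?

Let us begin with the drawn structures and read them slowly: `[C@H]1([C@H]([C@@H](O)[C@@H](O1)n1nc(c2c(ncnc21)N)[C:5]#[CH:4])O)CO.c1c(ccc(c1)OC)[N:1]=[N+:2]=[N-:3]>>c1cc(OC)ccc1-[n:1]1[cH:4][c:5]([n:3][n:2]1)-c1nn([C@@H]2O[C@H](CO)[C@@H](O)[C@H]2O)c2c1c(ncn2)N`. On the left stand the substrate and the anisyl azide. The substrate carries a terminal alkyne, with C4 bearing the hydrogen and C5 joined to a carbon of the fused ring system. The anisyl azide has N1 on the benzene ring, N2 in the middle and N3 at the terminus. On the right, C4 is bonded to N1 and C5 is bonded to N3, so a new ring closes that holds N1, N2, N3, C4 and C5.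

The reaction is a cycloaddition of an azide to a terminal alkyne that gives the 1,4-triazole.

Before any numbers, follow a forecast made from the drawing. The forecaster saw the drawings, the bonds that change, the method and what was asked, and no number. The forecaster pictured both new bonds forming in one transition state. The forecaster reasoned that the azide and the alkyne would both have to bend away from linearity, and that this distortion would be the main cost of the barrier. The forecaster expected the anisyl group to make the azide slightly more nucleophilic. The forecaster expected the conjugated electron-poor ring on the alkyne to stabilise the transition state at C5. The forecaster thought these effects would place the barrier slightly below that of a simple alkyl alkyne.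

For the two forming bonds, the forecaster reasoned that N3 would approach closer than N1 because N3 carries no substituent and N1 carries the aryl group. The forecaster expected the heteroaryl ring on C5 to reduce that asymmetry without reversing it. The forecaster concluded that C5-N3 would be somewhat shorter than C4-N1.

Now let us turn to the calculation. OrbMol v2 (a neural network potential) gave coordinates and energies. The potential mimics ωB97M-V/def2-TZVPD. A small network trained on like steps at the potential's target DFT level corrected geometries and energies alike. Counting starts at the separate molecules, in gas-phase electronic energy.

Take the energy question first. The step has a barrier that comes to 19.8 kcal/mol. The blind forecast of 19.0 kcal/mol for the barrier turned out 0.8 kcal/mol too low. The step as a whole carries a reaction energy that comes to -79.6 kcal/mol, between the separated, relaxed molecules of the two sides. A single starting conformer lies behind the barrier.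

Then look inside the transition state. GFN2-xTB gave the Wiberg bond orders and the charges. The saddle point shows a bond order of 0.26 for C4-N1 at the transition state and a bond order of 0.23 for C5-N3. Within the alkyne and azide units, the same structure has a bond order of 2.54 for C4-C5 and a bond order of 2.09 for N2-N3.

Your second question concerns the lengths. For scale, the two new bonds come out as a C4-N1 distance of 1.35 Å at the path's end and a C5-N3 distance of 1.36 Å at the product end of the path. The saddle point has C4-N1 of length 2.10 Å. The forecast of 2.17 Å for C4-N1 ended up 0.07 Å too long. The other forming bond has C5-N3 measuring 2.20 Å in the transition state. The guess of 2.07 Å for C5-N3 was 0.13 Å too short. The forecast that C5-N3 would be shorter than C4-N1 did not hold. The drawing leaves out a hydrogen bond from a hydrogen on nitrogen to N3, present at the end.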